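Look first at what sits on the reacting atoms in `C[c:4]1[n:5][n:11][cH:9][n:3][n:10]1.CS[C:7](C)=[CH2:8]>>CS[C@:7]1(C)[C@@H:9]2[N:11]=[N:5][C@@:4](C)([N:10]=[N:3]2)[CH2:8]1`. In the six-membered ring, C4 carries a methyl group and C9 a hydrogen, and each of these carbons stands between two nitrogens. In the alkene, C7 carries a methyl group and a methylthio group, while C8 is a bare methylene end. Two bonds form, C4-C8 and C9-C7. As drawn, from left to right, this step is a Diels-Alder reaction of an azine with an alkene.

What would you expect from the structures alone? The forecaster reasoned that the sulfur on C7 should make C8 the nucleophilic end of the alkene. It thought that C9 would be the more electrophilic ring carbon. The forecaster concluded that coupling C8 to C4 would be the electronically less favoured pairing. The barrier should then sit above that of the other orientation, though such partners should still react readily. For the reaction energy, the forecaster expected a clear release of energy from two new carbon-carbon sigma bonds. It reasoned that the two azo groups and the two fully substituted carbons would trim that release.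

So how high is the climb? Energies are given in electronic energy at ωB97M-V/def2-TZVP//B3LYP-D3(BJ)/def2-SVP in the gas phase, unless something else is named, and a barrier is counted from the separated molecules. The calculation gives a barrier of 15.9 kcal/mol in electronic energy above the separated molecules at ωB97M-V/def2-TZVP//B3LYP-D3(BJ)/def2-SVP in the gas phase. The blind forecast of 22.0 kcal/mol for the barrier in electronic energy above the separated molecules at ωB97M-V/def2-TZVP//B3LYP-D3(BJ)/def2-SVP in the gas phase came out 6.1 kcal/mol too high.

Now change the kind of energy. Bring in zero-point energy and you reach a barrier of 17.7 kcal/mol in electronic energy with zero-point energy above the separated molecules at ωB97M-V/def2-TZVP//B3LYP-D3(BJ)/def2-SVP in the gas phase. Enthalpy brings you to a barrier of 16.7 kcal/mol in enthalpy above the separated molecules at ωB97M-V/def2-TZVP//B3LYP-D3(BJ)/def2-SVP in the gas phase. And free energy? There you meet a barrier of 32.9 kcal/mol in free energy (harmonic, 1 atm) above the separated molecules at ωB97M-V/def2-TZVP//B3LYP-D3(BJ)/def2-SVP in the gas phase.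

What does the treatment of low modes after Grimme do? It gives each vibration an entropy between that of a harmonic oscillator and that of a free rotor, the softer the vibration the closer to the rotor, and all other terms stay harmonic. With that treatment you get a barrier of 32.4 kcal/mol in free energy (low modes after Grimme, 1 atm) above the separated molecules at ωB97M-V/def2-TZVP//B3LYP-D3(BJ)/def2-SVP in the gas phase.

Then comes the standard state. The harmonic treatment now has a barrier of 31.0 kcal/mol in free energy (harmonic, 1 M) above the separated molecules at ωB97M-V/def2-TZVP//B3LYP-D3(BJ)/def2-SVP in the gas phase. The Grimme treatment has a barrier of 30.5 kcal/mol in free energy (low modes after Grimme, 1 M) above the separated molecules at ωB97M-V/def2-TZVP//B3LYP-D3(BJ)/def2-SVP in the gas phase.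

Where does the step lead? The path shows a -14.5 kcal/mol reaction energy in electronic energy between the minima at the two ends of the path at ωB97M-V/def2-TZVP//B3LYP-D3(BJ)/def2-SVP in the gas phase. It also shows a -8.6 kcal/mol reaction energy in electronic energy between the minima at the two ends of the path at B3LYP-D3(BJ)/def2-SVP in the gas phase. The two sides have a -21.3 kcal/mol reaction energy in electronic energy between the separate, relaxed molecules of the two sides at ωB97M-V/def2-TZVP//B3LYP-D3(BJ)/def2-SVP in the gas phase. The blind forecast of -28.0 kcal/mol for the reaction energy in electronic energy between the separate, relaxed molecules of the two sides at ωB97M-V/def2-TZVP//B3LYP-D3(BJ)/def2-SVP in the gas phase came out 6.7 kcal/mol too low.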